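Which bonds have to be made and broken in the step `COC(=O)c1ccc([C:8]2=[CH:4][CH2:10][CH:6]=[CH:7][CH2:11]2)cc1>>COC(=O)c1ccc(-[c:8]2[cH:4][cH:10][cH:6][cH:7][cH:11]2)cc1.[H][H]`, and at which named atoms?

The step drawn here, read from left to right, is a loss of dihydrogen from a cyclohexa-1,4-diene to an arene.

H10-H11 has to be made, and H10-C10 and C11-H11 have to be broken: one bond forms and two break. The reactant is a six-membered carbon ring running C8, C4, C10, C6, C7, C11 and back to C8. C4-C8 and C7-C6 are drawn double in it, and C10 and C11 are the two ring methylene carbons, opposite each other across the ring. C10 carries H10 and a second hydrogen, and its ring neighbours are C4 and C6. C11 carries H11 and a second hydrogen, and its ring neighbours are C7 and C8. C8 bears the one substituent on the ring, a benzene ring whose methyl ester group stands para to the bond to C8. C4, C6 and C7 each carry one hydrogen. The two hydrogens that leave come from different carbons and join each other as dihydrogen, the second product. The other product is a biphenyl carrying the ester group, in which the former diene ring is a benzene ring. C10-C4, C10-C6, C8-C11 and C11-C7, drawn single in the reactant, gain double-bond character, and C4-C8 and C7-C6 are drawn as bonds of that benzene ring in the product.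

Each barrier stands above the reactant at its lowest located minimum; the geometries are those optimised in the gas phase, and a solvent model enters by single-point energies on them; all barriers rest on electronic energies from B3LYP-D3(BJ)/def2-SVP. From a conductor-like polarizable continuum model of acetonitrile to the SMD (solvation model based on density) continuum model of acetonitrile this step's barrier goes from 45.9 kcal/mol to 46.2 kcal/mol, a shift of +0.3 kcal/mol with the change of model. With 117 steps of this class counted, a median shift of +0.3 kcal/mol is found, and a span of +0.2 kcal/mol to +0.3 kcal/mol for eight of ten; this step is one of the counted; it lies at the upper edge of that span. Where a further step of this class comes in, add 0.3 kcal/mol to the value in the conductor-like model of acetonitrile, and the result estimates that step's barrier in the SMD model of acetonitrile, plus or minus 0.1 kcal/mol (so far does the span reach from its median); the margin is as wide as the shift scatters in the class and says nothing of a model's accuracy. For the step at hand, 45.9 kcal/mol plus 0.3 kcal/mol gives 46.2 kcal/mol, the very value computed in the SMD model of acetonitrile, to the tenth; had nothing been added, 0.3 kcal/mol would lie between the two.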